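Let us put the step on the board and read it slowly: `c1ccccc1Oc1cc(CCC(=O)/[CH:8]=[CH:1]/C[C@H]2OC(=O)C=CC2)ccc1.C1[CH:4]=[CH:9][CH:3]=[CH:6]1>>[C@H]1(C[C@H:1]2[C@@H:4]3C[C@H:6]([C@@H:8]2C(=O)CCc2cc(ccc2)Oc2ccccc2)[CH:3]=[CH:9]3)OC(C=CC1)=O`.

The forecaster reasoned that the cyclopentadiene would add across the alkene next to the ketone. The forecaster was shown the drawings, the changing bonds, the method and what was asked, but no number.

We can read a few things off the drawing ourselves. C8 carries the ketone carbonyl, and C1 carries the methylene group that links to the lactone ring. The cyclopentadiene is a five-membered ring. Its methylene carbon joins C4 and C6 on both sides of the drawing. C1-C4 forms and C8-C6 forms; C8-C1 becomes a single bond, C4-C9 drops to a single bond, C3-C6 drops to a single bond, and C9-C3 turns into a double bond.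

Now back to the forecaster's reasoning. The forecaster argued that the ketone would polarise the alkene and concentrate the low-lying acceptor orbital on C1. It reasoned that C4 should therefore bond to C1 ahead of the bond between C6 and C8. The forecaster expected one clearly asynchronous transition state with C1-C4 the shorter forming bond and C8-C6 the longer one. The forecaster reasoned that the alkyl chain on C1 would hinder the attack there and slightly weaken the polarisation. That should make the transition state somewhat less asynchronous than a bare vinyl ketone would give.

On the height of the barrier the forecaster reasoned that a simple vinyl ketone would be the yardstick. It reasoned that the chain on C1 would remove some activation and raise the barrier above that yardstick. The forecaster assumed that contact between the diene and the large substrate would stabilise the paired reactants, and that part of this contact would be lost at the saddle point. It reasoned that nothing would stabilise the polarised transition state in the gas phase.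

Now we turn to the calculation.

As drawn, the step is a Diels-Alder reaction.

The origin of both geometries and energies is OrbMol v2, a neural network potential. The potential was trained to match ωB97M-V with def2-TZVPD. Geometries and energies both include a correction from a small network trained on similar steps at the potential's target DFT level.

Before any height goes on the board, barriers count from the two partners' complex, in gas-phase electronic energy. For this step the computation finds a 16.3 kcal/mol barrier. The blind guess of 16.0 kcal/mol for the barrier ended up 0.3 kcal/mol too low. Next to that climb we write a -26.7 kcal/mol reaction energy from one end of the path to the other. Only one starting arrangement and conformer of the partners was followed.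

Let us look at the bonds themselves, and here GFN2-xTB yielded charges and Wiberg bond orders. The alkene of the substrate shows a C8-C1 bond order of 1.45 at the saddle. Around the cyclopentadiene ring the same structure has a C4-C9 bond order of 1.44, a C9-C3 bond order of 1.39 and a C3-C6 bond order of 1.51.

Now the bond between C1 and C4. The optimised structure shows C1-C4 of length 2.11 Å in the transition structure. The guess of 2.12 Å for C1-C4 lay 0.01 Å too long. This bond carries a C1-C4 bond order of 0.37, and beside it on the board we note a C1-C4 distance of 1.56 Å at the end of the path.

We come to the other new bond, at C8. This bond carries a C8-C6 bond order of 0.24 at the transition state, and beside it we note C8-C6 at 1.57 Å at the product end. The calculation then places C8-C6 at 2.35 Å at the saddle. The forecast of 2.40 Å for C8-C6 came out 0.05 Å too long. The carbonyl group on the alkene lies away from the diene (exo), and the other approach is not told here.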